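`[C@@H]12OC[C@]3([C@H]1[C@](C)(CCC3)c1c(C2=O)cc(C(C)C)c(OC[CH:9]=[CH2:5])[c:2]1)C`

Let us put on the board the two bonds that matter, C5-C2 and C5-C9, in the step as drawn: `[C@@H]12OC[C@]3([C@H]1[C@](C)(CCC3)c1c(C2=O)cc(C(C)C)c(OC[CH:9]=[CH2:5])[c:2]1)C>>C[C@@]12CCC[C@@]3(c4c(C([C@H](OC2)[C@@H]13)=O)cc(C(C)C)c1OC[CH:9][CH2:5][c:2]14)C`. The one bond that forms is C5-C2, and no bond is drawn as breaking. C5-C9 becomes single. As drawn, the step is a closure of a six-membered ring by an aryl radical onto an allyl group.

Now the neighbours. C2 is a ring carbon with no hydrogen, and it carries the radical centre in the reactant. On one side of C2 stands the ring carbon bearing the ether oxygen; on the other stands the ring carbon bearing a quaternary carbon with its methyl group. C5 is the methylene terminus of the allyl group, and C9 is its neighbour, with one hydrogen. In the product, we see the radical centre drawn on C9.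

That leaves us with some questions. How far apart are C5 and C2 at the saddle, and how much has C5-C9 stretched there? The computed structure has C5-C2 at 2.31 Å in the transition structure, alongside C5-C9 at 1.35 Å at the saddle. For comparison, we write C5-C9 at 1.32 Å at the reactant end of the path. On the other side of the board, we write C5-C2 at 1.52 Å at the product end, alongside C5-C9 at 1.49 Å at the product end.

How high is the climb, and where does the step finish? For the energies, barriers count from the starting minimum, as gas-phase free energy (298 K and 1 atm, low modes after Grimme). OrbMol v2 (a neural network potential) yielded both energies and geometries. For this ring closure, we have a barrier that comes to 9.2 kcal/mol. The step as a whole comes out with a reaction energy of -29.4 kcal/mol between the minima at either end. The barrier is that of one initial conformer. The potential was built to copy ωB97M-V in def2-TZVPD.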